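`C[CH:7]1[C:1](=O)[O:8][CH:9]([OH:5])[CH:3]1C`

Three bonds of the ring have to go: C9-C3 breaks, C7-C1 breaks, and C9-O8 breaks. Nothing new forms between atoms that were apart.

What is being taken apart? The starting molecule is `C[CH:7]1[C:1](=O)[O:8][CH:9]([OH:5])[CH:3]1C`, a ring of five atoms: C7, C1, O8, C9 and C3. C1 carries the carbonyl oxygen, C9 carries the hydroxyl oxygen O5, and C7 and C3 each carry a methyl group.

Which fragments are left when those three bonds are gone? C1 and O8 stay joined and leave as `O=[C:1]=[O:8]`, and here C1-O8 rises to a double bond. C3 and C7 stay joined and leave as `C/[CH:7]=[CH:3]\C`, where C3-C7 rises to a double bond. C9 keeps only its hydrogen and O5 and leaves as `[H]/[C-:9]=[O+:5]\[H]`, where C9-O5 rises to a double bond as drawn, with formal charges on both atoms.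

What does the saddle point look like? All five ring atoms take part, and the reacting atoms form a ring of five atoms there. The saddle point and the minima on both sides of it were optimised at B3LYP-D3(BJ)/def2-SVP; the other levels are single points on those geometries.

How is the energy counted? The convention comes once: what follows is electronic energy at B3LYP-D3(BJ)/def2-SVP in the gas phase wherever nothing else is named, with each barrier counted from the minimum at the reactant end of the path.

How high is the climb, and how much does the number move when the level is changed?

The change within the same basis set concerns the dispersion term alone: at B3LYP-D3(BJ)/def2-SVP, in electronic energy, the D3(BJ) dispersion term moves the barrier, counted from the minimum at the reactant end of the path, by 0.1 kcal/mol, which counts as about the same.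

What does the change to the other level do? The calculation gives a plain answer: in electronic energy in the gas phase, the change from B3LYP-D3(BJ)/def2-SVP to ωB97M-V/def2-TZVP//B3LYP-D3(BJ)/def2-SVP raises the barrier, counted from the minimum at the reactant end of the path, by 7.0 kcal/mol.

With the shifts told, the barriers themselves can be set side by side. For this fragmentation the calculation finds that on the geometries optimised at B3LYP-D3(BJ)/def2-SVP, the saddle point's and those of the minima on both sides, the barrier in electronic energy above the minimum at the reactant end of the path in the gas phase comes to 106.5 kcal/mol at B3LYP-D3(BJ)/def2-SVP, 106.3 kcal/mol at B3LYP/def2-SVP and 113.5 kcal/mol at ωB97M-V/def2-TZVP.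

What lies at the other end of the path? At the geometry's own level the calculation gives a reaction energy of 79.2 kcal/mol in electronic energy between the minima at the two ends of the path at B3LYP-D3(BJ)/def2-SVP in the gas phase. With the dispersion term left out it gives a reaction energy of 76.6 kcal/mol in electronic energy between the minima at the two ends of the path at B3LYP/def2-SVP//B3LYP-D3(BJ)/def2-SVP in the gas phase. The last level gives a reaction energy of 81.2 kcal/mol in electronic energy between the minima at the two ends of the path at ωB97M-V/def2-TZVP//B3LYP-D3(BJ)/def2-SVP in the gas phase.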